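What could be seen before any energy existed? The forecaster had the drawn reaction `C=[C:8]1[O:6][C:2](=C)C[NH:1]1>>C=[C:2]1C[NH:1]1.C=[C:8]=[O:6]`, the list of bonds that change, and the name of the method. It had no length, no bond order and no energy. The reactant `C=[C:2]1C[NH:1][C:8](=C)[O:6]1` is a five-membered ring in which C8 stands between N1 and O6 and carries an exocyclic methylene group, while C2 is bonded to O6 and carries a methylene group of its own. On the way to `C=[C:2]1C[NH:1]1` and `C=[C:8]=[O:6]`, N1-C2 forms, C2-O6 breaks and N1-C8 breaks. The three-membered ring keeps N1 and C2. The other fragment keeps C8 and O6.

From these drawings the forecaster reasoned that the reactant ring gives up the delocalisation of both lone pairs. It reasoned that the products are a small ring and a reactive cumulene, so the reaction should cost energy. The transition state was therefore expected to look like the products, with the bond changes advanced. The forecaster pictured N1 bridging C8 and C2 at the saddle point. It thought that C2 sits close to N1 through the ring already, so the new bond should stand roughly midway to its final length. The forecaster expected N1-C8 to be stretched to the same distance, since it thought that a partly kept bond would steady the positive character growing at C8. For the barrier it argued that two bonds would break with only the new carbonyl in return, and it guessed its value on that ground, but the tally is mistaken, since the N1-C2 bond also forms.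

What has to be known to begin with is the geometry of the saddle point, where the reacting atoms form a ring of four atoms. How close has N1 come to C2? The optimised structure has N1-C2 measuring 1.73 Å at the transition state, and the same contact ends as N1-C2 measuring 1.40 Å at the product end of the path. The blind forecast of 1.95 Å for N1-C2 at the transition state is 0.22 Å longer than the calculated value.

How much has the bond from N1 to C8 given way? It starts as N1-C8 measuring 1.39 Å at the reactant end of the path, and the saddle point shows N1-C8 measuring 1.46 Å at the transition state. On this second distance, the forecast of 1.95 Å for N1-C8 is 0.49 Å longer than the calculated value.

And the third bond? The path begins with C2-O6 measuring 1.37 Å at the reactant end of the path and reaches C2-O6 measuring 2.01 Å at the transition state.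

Lengths alone do not say how much bonding is left. A definition is needed here: by bond order is meant the Wiberg bond order in the IAO basis, by charge the IAO charge, at B3LYP-D3(BJ)/def2-SVP. In these terms the bond order of N1-C8 at the transition state, 0.92, is larger than that of C2-O6, 0.32. The new contact carries a bond order of 0.59 for N1-C2 at the transition state. Counted as shares of the whole change, N1-C2 has made 55% of its change in bond order, and C2-O6 has made 69% of its change in bond order. For the remaining bond, N1-C8 has made 18% of its change in bond order. Which of the two breaking bonds moves ahead of the other? Along the path C2-O6 changes before N1-C8, and the path runs in one stage. Where does the saddle point lie as a whole? On average the three forming and breaking bonds stand at 47% of their change in bond order at the transition state. The blind forecast that the transition state would be late does not hold: this is a central transition state.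

Does charge shift on the way up? O6 goes from a charge of -0.29 e on O6 at the reactant end of the path to a charge of -0.51 e on O6 at the transition state. N1 goes from a charge of -0.36 e on N1 at the reactant end of the path to a charge of -0.22 e on N1 at the transition state.

The last question is one of height, and it needs a convention: the level is ωB97M-V/def2-TZVP//B3LYP-D3(BJ)/def2-SVP in the gas phase and the energies are given in electronic energy, unless something else is named; a barrier is counted from the minimum at the reactant end of the path. What do the products cost? The calculation finds a reaction energy of 44.0 kcal/mol in electronic energy between the minima at the two ends of the path at ωB97M-V/def2-TZVP//B3LYP-D3(BJ)/def2-SVP in the gas phase. How high is the saddle point, and does the answer depend on the functional? With the same geometries, one functional returns an 81.6 kcal/mol barrier in electronic energy above the minimum at the reactant end of the path at B3LYP-D3(BJ)/def2-SVP in the gas phase. A second one returns an 83.2 kcal/mol barrier in electronic energy above the minimum at the reactant end of the path at M06-2X/def2-TZVP//B3LYP-D3(BJ)/def2-SVP in the gas phase. The third result is an 82.0 kcal/mol barrier in electronic energy above the minimum at the reactant end of the path at ωB97M-V/def2-TZVP//B3LYP-D3(BJ)/def2-SVP in the gas phase. As to the height, the blind forecast of 47.0 kcal/mol for the barrier in electronic energy above the minimum at the reactant end of the path at ωB97M-V/def2-TZVP//B3LYP-D3(BJ)/def2-SVP in the gas phase lies 35.0 kcal/mol under the calculated value.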